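Which bonds have to be made and broken in `C(O)c1cc2CCCN(c2nc1C=O)C(=O)N(c1ncc(c(O[C@H]2CCOC2)[c:6]1)C#N)C[CH:5]=[CH2:3]>>n1c2[c:6](c(O[C@@H]3COCC3)c(C#N)c1)[CH2:3][CH:5]CN2C(=O)N1CCCc2c1nc(c(CO)c2)C=O`? One bond forms, C3-C6, and none is drawn as breaking. C3-C5 turns into a single bond. What happens here is a closure of a six-membered ring by an aryl radical at an allyl group.

What can the drawing settle before any number is brought in? In the reactant, C6 is the ring carbon with the unpaired electron. It stands in a pyridine ring, between the carbon bearing the urea nitrogen and the carbon bearing the ether oxygen that links to the tetrahydrofuran ring. That urea nitrogen also carries the allyl group: its methylene is joined to C5, and C5 to the terminal carbon C3. In the product, C3 is a methylene bonded to C6, and the unpaired electron sits on C5.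

The drawing cannot tell us the geometry of the transition state, so that has to be asked for. How far apart do C3 and C6 stand there? The computed structure shows a C3-C6 distance of 2.31 Å at the saddle point, against C3-C6 at 1.51 Å at the end of the path.

And what of the double bond? In the calculation we find C3-C5 of length 1.33 Å at the start of the path and C3-C5 at 1.35 Å in the transition state. The single bond of the product comes out with C3-C5 of length 1.49 Å at the end of the path.

Geometry gives no energy, so two questions remain: how high does the barrier lie, and where does the step finish? For the energies, the scale is gas-phase free energy (Grimme's treatment of low modes, 298 K, 1 atm), from the minimum at the start of the path. Both energies and geometries were taken from a neural network potential named OrbMol v2. The computed climb is a barrier of 3.5 kcal/mol. For the whole step, there is a reaction energy of -36.9 kcal/mol, between the path's two minima. The path was followed from a single initial conformer. The potential stands in for ωB97M-V in def2-TZVPD.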